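Let us begin with what the drawing gives us. The one partner, `O=C1CC[N+:4](=[CH2:5])[N-:3]1`, is built on a five-membered ring. C5 is a methylene end outside that ring, double-bonded to N4, and N4 bears the formal positive charge. N3 bears the formal negative charge and is bonded to N4 and to the carbonyl carbon. Two methylene groups complete the ring between N4 and that carbonyl carbon. The other partner, `CCO[C:6]#[CH:1]`, has a triple bond between C6 and C1. C6 carries the ethoxy group, and C1 carries a single hydrogen. Each partner thus offers two reacting atoms: C5 and N3 on one side, C1 and C6 on the other.

Here is the step on the board: `O=C1CC[N+:4](=[CH2:5])[N-:3]1.CCO[C:6]#[CH:1]>>CCO[C:6]1=[CH:1][CH2:5][N:4]2CCC(=O)[N:3]21`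

As drawn, from left to right, this step is a 1,3-dipolar cycloaddition of an azomethine imine to an alkyne.

Two bonds form, C5-C1 and N3-C6. C5-N4 drops to a single bond, and C1-C6, drawn triple on the left, is drawn double on the right. The drawn product has two five-membered rings that share one nitrogen-nitrogen bond. The ethoxy group stays on C6, and the carbonyl group stays next to N3.

Now we follow the path, and we need our conventions on the board. For all that comes now, energies are given in electronic energy at B3LYP-D3(BJ)/def2-SVP in the gas phase and a barrier is counted from the complex of the two partners, unless something else is named. Likewise, by bond order is meant the Wiberg bond order in the IAO basis.

We write the two pairs side by side, C5 with C1 and N3 with C6, and read their distances. The point at 1% of the stretch of the path in which the bonds change has an electronic energy at B3LYP-D3(BJ)/def2-SVP in the gas phase of 4.4 kcal/mol above the complex of the two partners, with 2.59 Å for C5-C1 (bond order 0.07), 2.79 Å for N3-C6 (0.04).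

How high is the barrier on this path? The calculation gives a barrier of 9.6 kcal/mol at B3LYP-D3(BJ)/def2-SVP in the gas phase, in electronic energy, above the complex of the two partners. Beside it stands a barrier of 13.4 kcal/mol at ωB97M-V/def2-TZVP//B3LYP-D3(BJ)/def2-SVP in the gas phase, in electronic energy, above the complex of the two partners.

Where on the way does the transition state lie? The transition state lies at 27% of the stretch of the path in which the bonds change. How far have the bond changes come there? Judged by how far the bond changes have come at the transition state, 24% on average (under 40% early, over 60% late), the transition state is early; the per cent of the stretch says where it lies on the way, which is another measure.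

Which of the two new bonds has come further at that point? At the transition state, C5-C1 is further along than N3-C6.

The path runs in one stage. Within it, do C5-C1 and N3-C6 change together or one after the other? Along the path C5-C1 changes before N3-C6. And at which place does each of them pass the middle of its change? C5-C1 reaches half of its change at 35% of the stretch of the path in which the bonds change. For the other bond, N3-C6 reaches half of its change at 66% of that stretch.

We return to our two pairs, C5 with C1 and N3 with C6, and read them once more. The point at 97% of the stretch of the path in which the bonds change has an electronic energy at B3LYP-D3(BJ)/def2-SVP in the gas phase of 43.2 kcal/mol below the complex of the two partners, with 1.51 Å for C5-C1 (bond order 1.01), 1.58 Å for N3-C6 (0.89).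

At 97% of that stretch the path is not yet at its end: the energy there lies 14.5 kcal/mol above the minimum at the product end of the path. The step has a -57.7 kcal/mol reaction energy at B3LYP-D3(BJ)/def2-SVP in the gas phase, in electronic energy, between the minima at the two ends of the path.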